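Start with what the drawing shows, `COC(=O)[C:6](S(C)(=O)=O)=[N+:1]=[N-:4].Br[C:3]#[CH:8]>>COC(=O)[C@:6]1(S(C)(=O)=O)[N:1]=[N:4][CH:8]=[C:3]1Br`: C6, the diazo carbon, carries an ester group and a methylsulfonyl group, N1 stands next to it and N4 at the end of the chain, and the alkyne has bromine on C3 and hydrogen on C8. Which bonds must change? C6-C3 and N4-C8 are the two new bonds. C6-N1 drops to a single bond, and the triple bond C3-C8 becomes a double bond in the product. The new ring of the product holds five atoms: C6, N1, N4, C8 and C3, with both groups of C6 still on that carbon and the bromine still on C3. As drawn, from left to right, this step is a 1,3-dipolar cycloaddition of a diazo compound to an alkyne.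

At the saddle point the reacting atoms form a ring of five atoms. That saddle point and the minima on both sides were optimised at B3LYP-D3(BJ)/def2-SVP, and every other level here is a single point on those geometries. What has to be known now? How high is the barrier, how much energy separates the two sides, and how far does each figure depend on the level that supplies it?

Here the level is B3LYP-D3(BJ)/def2-SVP in the gas phase, energies are told in electronic energy and a barrier is measured from the separated molecules, save where something else is named. The calculation arrives at a 16.1 kcal/mol barrier above the separated molecules, in electronic energy at B3LYP-D3(BJ)/def2-SVP in the gas phase. Beside it stands a -53.3 kcal/mol reaction energy between the separate, relaxed molecules of the two sides, in electronic energy at B3LYP-D3(BJ)/def2-SVP in the gas phase.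

A sceptic changes one thing at a time. What happens when the basis set alone changes? The answer is a 20.1 kcal/mol barrier above the separated molecules, in electronic energy at B3LYP-D3(BJ)/def2-TZVP//B3LYP-D3(BJ)/def2-SVP in the gas phase. For the two sides, the same geometries yield a -44.1 kcal/mol reaction energy between the separate, relaxed molecules of the two sides, in electronic energy at B3LYP-D3(BJ)/def2-TZVP//B3LYP-D3(BJ)/def2-SVP in the gas phase. From B3LYP-D3(BJ)/def2-SVP to B3LYP-D3(BJ)/def2-TZVP//B3LYP-D3(BJ)/def2-SVP the barrier, counted from the separated molecules, rises by 4.0 kcal/mol; both barriers are in electronic energy in the gas phase.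

What if the basis set stays as it was in the optimisation and the functional changes? On those geometries the calculation brings a 16.6 kcal/mol barrier above the separated molecules, in electronic energy at PBE0-D3(BJ)/def2-SVP//B3LYP-D3(BJ)/def2-SVP in the gas phase. Its counterpart for the two sides is a -60.1 kcal/mol reaction energy between the separate, relaxed molecules of the two sides, in electronic energy at PBE0-D3(BJ)/def2-SVP//B3LYP-D3(BJ)/def2-SVP in the gas phase. From B3LYP-D3(BJ)/def2-SVP to PBE0-D3(BJ)/def2-SVP//B3LYP-D3(BJ)/def2-SVP the barrier, counted from the separated molecules, moves by 0.5 kcal/mol: the two values count as about the same; both barriers are in electronic energy in the gas phase.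

And that same functional with the other basis set? Here we find a 20.0 kcal/mol barrier above the separated molecules, in electronic energy at PBE0-D3(BJ)/def2-TZVP//B3LYP-D3(BJ)/def2-SVP in the gas phase. With it comes a -52.6 kcal/mol reaction energy between the separate, relaxed molecules of the two sides, in electronic energy at PBE0-D3(BJ)/def2-TZVP//B3LYP-D3(BJ)/def2-SVP in the gas phase. From B3LYP-D3(BJ)/def2-SVP to PBE0-D3(BJ)/def2-TZVP//B3LYP-D3(BJ)/def2-SVP the barrier, counted from the separated molecules, rises by 3.9 kcal/mol; both barriers are in electronic energy in the gas phase.

Two levels remain to be asked. The next one supplies a 24.8 kcal/mol barrier above the separated molecules, in electronic energy at M06-2X/def2-TZVP//B3LYP-D3(BJ)/def2-SVP in the gas phase. Alongside stands a -44.1 kcal/mol reaction energy between the separate, relaxed molecules of the two sides, in electronic energy at M06-2X/def2-TZVP//B3LYP-D3(BJ)/def2-SVP in the gas phase. From B3LYP-D3(BJ)/def2-SVP to M06-2X/def2-TZVP//B3LYP-D3(BJ)/def2-SVP the barrier, counted from the separated molecules, rises by 8.7 kcal/mol; both barriers are in electronic energy in the gas phase.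

What does the last level say? On the same geometries it delivers a 22.6 kcal/mol barrier above the separated molecules, in electronic energy at ωB97M-V/def2-TZVP//B3LYP-D3(BJ)/def2-SVP in the gas phase. For the two sides it has a -49.6 kcal/mol reaction energy between the separate, relaxed molecules of the two sides, in electronic energy at ωB97M-V/def2-TZVP//B3LYP-D3(BJ)/def2-SVP in the gas phase. From B3LYP-D3(BJ)/def2-SVP to ωB97M-V/def2-TZVP//B3LYP-D3(BJ)/def2-SVP the barrier, counted from the separated molecules, rises by 6.5 kcal/mol; both barriers are in electronic energy in the gas phase.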